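`N#CCC[S:9]CCC#N.C[C:6](=[O:5])[O:1][OH:2]`

We start from what is drawn. The sulfur S9 carries two identical chains, each made of two methylene groups ending in a cyano group. In the peracid, O2 bears H2 and is bonded to O1; O1 sits on the carbonyl carbon C6, whose carbonyl oxygen is O5, and a methyl group completes C6. We write the step out in full: `N#CCC[S:9]CCC#N.C[C:6](=[O:5])[O:1][OH:2]>>N#CCC[S:9](CCC#N)=[O:2].C[C:6]([OH:5])=[O:1]`. Reading across, S9-O2 forms and H2-O5 forms, while O2-H2 breaks and O2-O1 breaks.

The step drawn here, read from left to right, is an oxidation of a sulfide or thiophene at sulfur by a peracid. The barrier is computed for the neutral sulfide and the neutral peracid in the gas phase, so it gives no rate, and this step alone does not show how a sulfide compares with its sulfoxide.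

The forecaster expected the sulfur lone pair to attack O2 and the weak O2-O1 bond to break as a result. The forecaster reasoned that H2 would pass to O5 inside a cyclic arrangement, so the path should run through one transition state in a single stage. The forecaster reasoned that the cyano groups would lower the nucleophilicity of S9 moderately and that the barrier should rise a little for that. The forecaster pictured S9-O2 as substantially developed at the transition state and O2-O1 as largely present there, so S9-O2 should change earlier than O2-O1. The forecaster judged that a strongly exothermic step should pass through an early transition state.

Now we turn to the calculation. Energies are given in electronic energy at B3LYP-D3(BJ)/def2-SVP in the gas phase and a barrier is counted from the complex of the two partners, unless something else is named. By bond order is meant the Wiberg bond order in the IAO basis, by charge the IAO charge.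

Keeping our eyes on S9-O2 and O2-O1, we note that once 1% of the stretch of the path in which the bonds change lies behind, the electronic energy at B3LYP-D3(BJ)/def2-SVP in the gas phase has come to 7.5 kcal/mol above the complex of the two partners; S9-O2 measures 2.53 Å (bond order 0.09), H2-O5 measures 1.77 Å (0.09), O2-H2 measures 0.99 Å (0.74), O2-O1 measures 1.48 Å (0.89).

Where does the transition state lie? The transition state is reached at 42% of the stretch of the path in which the bonds change. At that point we return to S9-O2 and O2-O1, and once 42% of the stretch of the path in which the bonds change lies behind, the electronic energy at B3LYP-D3(BJ)/def2-SVP in the gas phase has come to 14.5 kcal/mol above the complex of the two partners; S9-O2 measures 2.14 Å (bond order 0.45), H2-O5 measures 1.62 Å (0.16), O2-H2 measures 1.01 Å (0.70), O2-O1 measures 1.84 Å (0.50).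

How high does that point stand? The calculation gives a 23.4 kcal/mol barrier in electronic energy above the complex of the two partners at ωB97M-V/def2-TZVP//B3LYP-D3(BJ)/def2-SVP in the gas phase. Right beside it we write a 14.5 kcal/mol barrier in electronic energy above the complex of the two partners at B3LYP-D3(BJ)/def2-SVP in the gas phase. The blind forecast of 15.0 kcal/mol for the barrier in electronic energy above the complex of the two partners at B3LYP-D3(BJ)/def2-SVP in the gas phase was 0.5 kcal/mol too high, which counts as a hit.

Now the place on the path: the blind forecast that the transition state would be early holds: the four forming and breaking bonds have made 28% of their change in bond order at the transition state, on average: by that measure (under 40% early, over 60% late) it is early; where it lies on the way, in per cent of the stretch, is another measure.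

Do the bonds change together or one after the other? Along the path S9-O2 changes before O2-H2. As for S9-O2 against O2-O1, the blind forecast that S9-O2 would change before O2-O1 along the path stays open: the calculation does not settle it. The forecast that the path would run in one stage holds: along the path the bonds change in one stage.

Finally, from the point at 42% of the stretch of the path in which the bonds change, the energy has 53.8 kcal/mol yet to fall to the minimum at the product end of the path. The whole step has a -39.3 kcal/mol reaction energy in electronic energy between the minima at the two ends of the path at B3LYP-D3(BJ)/def2-SVP in the gas phase. Oxidised sulfur needs a larger basis than def2-SVP. This step's reaction energy is better taken from ωB97M-V/def2-TZVP, which on the same geometries gives -48.7 kcal/mol.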